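What happens to the atoms in this step, and what can I say about its reaction energy?

Start with the drawing and with the groups at its reacting atoms: `COC(=O)[C@:4]1([N+:3](=[O:1])[O-:5])CCCCC[CH2:7]1>>COC(=O)[C:4]1=[CH:7]CCCCC1.[N:3](=[O:1])[OH:5]`. The step drawn here, read from left to right, is a five-centre loss of nitrous acid from a nitroalkane.

The reactant, `COC(=O)[C:4]1([N+:3](=[O:1])[O-:5])CCCCC[CH2:7]1`, is a saturated seven-membered carbocycle. One ring carbon, C4, bears two groups: a nitro group attached through N3 and a methyl ester attached through its carbonyl carbon. In the nitro group, N3 carries a positive formal charge and O5 is the oxygen with the negative formal charge. Next to C4 stands C7, a ring methylene, and H7 is one of its two hydrogens. The atoms H7, C7, C4, N3 and O5 stand in an unbroken chain in the reactant, and the new bond H7-O5 joins its two ends.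

One molecule stands on the left and two stand on the right. The first product, `COC(=O)[C:4]1=[CH:7]CCCCC1`, is the methyl ester of a cycloheptene carboxylic acid, with the ester group on the alkene carbon C4 and one hydrogen on C7. The second, `[O:1]=[N:3][OH:5]`, is nitrous acid, an uncharged molecule with the former H7 on O5. On the product side, H7-O5 is new, while H7-C7 and C4-N3 are gone. C7-C4, a single bond in the reactant, rises to a double bond.

Everything here is at B3LYP-D3(BJ)/def2-SVP in the gas phase, the geometries and harmonic frequencies too; the class is one in which one molecule becomes two; both reaction energies are differences between the separate, relaxed molecules of the two sides, product side less reactant side; each species counts as an ideal gas at 1 atm, 298.15 K. A correction of -16.4 kcal/mol leads from this step's reaction energy of 19.4 kcal/mol in electronic energy to 3.0 kcal/mol in free energy. -13.5 kcal/mol is the entropy term by itself: splitting one molecule into two trades vibration for translation and rotation; beside the entropy term stands -2.9 kcal/mol of zero-point energy and thermal enthalpy. Across all classes, over 8,144 computed steps in which one molecule becomes two (none larger than 24 non-hydrogen atoms), the corrections centre on a median of -15.1 kcal/mol, with four in five between -17.1 kcal/mol and -13.3 kcal/mol; without a class to go by, the estimate is the electronic reaction energy less 15.1 kcal/mol, give or take 2.0 kcal/mol. That margin comes from the steps counted, most of which lose a small molecule, and does not hold for every class: many steps that split a molecule take off about 18 kcal/mol. In this one class 66 steps are counted: median correction -16.3 kcal/mol, four fifths of them between -17.2 kcal/mol and -15.7 kcal/mol; this step lies inside that range. The reaction energy in free energy of a further step of this class is estimated by its electronic reaction energy less 16.3 kcal/mol, the margin being 0.9 kcal/mol (how far that range reaches from its median); neither margin says how accurate a reaction energy is at this level: each measures the spread of the correction. On this step the coarser rule gives 4.3 kcal/mol against 3.0 kcal/mol computed: 1.3 kcal/mol apart, inside the coarser rule's margin of 2.0 kcal/mol. The class's rule, worked likewise: 19.4 kcal/mol less 16.3 kcal/mol gives 3.1 kcal/mol, 0.1 kcal/mol from the computed 3.0 kcal/mol, inside the class's margin of 0.9 kcal/mol; the nearer estimate is the class's.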